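In the reactant `COC(OC)[N+:3](=[CH2:7])[B-:4](F)(F)[CH2:5]/[CH:9]=[CH:1]/C`, boron B4 carries two fluorine atoms and the methylene carbon C5, and it is bonded to the formally cationic nitrogen N3. N3 also bears the dimethoxymethyl group and, through a double bond, the methylene carbon C7. From C5 the chain runs to C9 and on to C1 over a double bond between C9 and C1, and C1 carries a methyl group. The step as drawn is `COC(OC)[N+:3](=[CH2:7])[B-:4](F)(F)[CH2:5]/[CH:9]=[CH:1]/C>>COC(OC)[N:3]([CH2:7][C@@H:1](C)[CH:9]=[CH2:5])[B:4](F)F`. The step drawn here, read from left to right, is a transfer of the allyl group from boron to the imine carbon within the adduct of an allylborane with an imine, over a ring of six, giving an aminoborane. Reading the two sides of the drawing, C1-C7 forms and C5-B4 breaks. C9-C5 rises to a double bond, C1-C9 drops to a single bond, and N3-C7 drops to a single bond. N3 and B4 carry no formal charge in the drawn product. How long are the forming and breaking bonds at the saddle point, how far has each come, and where between reactant and product does that point lie? How high is the barrier, and where does the step end? In the calculation, the reacting atoms form a ring of six at the transition state, lying roughly as in the chair form of cyclohexane. The optimised saddle point has lengths of 2.18 Å for C1-C7 and 1.75 Å for C5-B4 at the transition state. The two ends of the path supply the reference distances: C5-B4 at 1.65 Å at the reactant end of the path and C1-C7 at 1.55 Å at the product end of the path. Bond orders are Wiberg bond orders in the IAO basis and charges are IAO charges, at B3LYP-D3(BJ)/def2-SVP. At the saddle point the allyl chain has a bond order of 1.23 for C9-C5 at the transition state and a bond order of 1.51 for C1-C9. The bonds to nitrogen in the ring show a bond order of 1.44 for N3-C7 and a bond order of 0.81 for N3-B4. How far have the two bonds drawn as forming and breaking come? C1-C7 has made 33% of its change in bond order, and C5-B4 has made 20% of its change in bond order. The two forming and breaking bonds have made 26% of their change in bond order on average. This is an early transition state. The energy of this point comes next. The level is ωB97M-V/def2-TZVP//B3LYP-D3(BJ)/def2-SVP in the gas phase, the energies are given in electronic energy and a barrier is counted from the minimum at the reactant end of the path, unless something else is named. In the calculation, keeping the structures of the saddle point and of the minima on both sides as B3LYP-D3(BJ)/def2-SVP gave them, the barrier in electronic energy above the minimum at the reactant end of the path in the gas phase is 2.2 kcal/mol at B3LYP-D3(BJ)/def2-SVP, 3.5 kcal/mol at B3LYP-D3(BJ)/def2-TZVP, 0.6 kcal/mol at PBE0-D3(BJ)/def2-SVP, 5.0 kcal/mol at ωB97X-D/def2-TZVP and 5.0 kcal/mol at ωB97M-V/def2-TZVP. What does a change of medium do to the barrier? Going from the gas phase to the SMD (solvation model based on density) continuum model of acetonitrile at B3LYP-D3(BJ)/def2-SVP, in electronic energy, moves the barrier, counted from the reactant at its lowest located minimum, by 0.7 kcal/mol: the two values count as about the same. The step closes with a reaction energy of -28.1 kcal/mol in electronic energy between the minima at the two ends of the path at ωB97M-V/def2-TZVP//B3LYP-D3(BJ)/def2-SVP in the gas phase.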